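The 2-pyridyl member: `c1ccc([C@@H:3]([CH:2]=[CH2:5])[S:8][C:9]#[N:1])nc1>>c1ccc(/[CH:3]=[CH:2]/[CH2:5][N:1]=[C:9]=[S:8])nc1`
The cyclopentyl member: `C1CCC([C@@H:3]([CH:2]=[CH2:5])[S:8][C:9]#[N:1])C1>>C1CCC(/[CH:3]=[CH:2]/[CH2:5][N:1]=[C:9]=[S:8])C1`
As drawn, from left to right, either reaction is a [3,3]-sigmatropic rearrangement of an allylic cyanate or thiocyanate to an isocyanate or isothiocyanate.

Same in both: an allyl chain C5, C2, C3, with C2 and C5 joined by the terminal double bond and C3 a stereocentre carrying one hydrogen. C3 also holds sulfur S8, and S8 leads on to C9, which is triple-bonded to the terminal nitrogen N1. That is the thiocyanate unit, attached through sulfur. The reacting atoms are N1, C9, S8, C3, C2 and C5 in both, and at the transition state they form a ring of six atoms. Told once for both: N1-C5 forms and S8-C3 breaks. Around that, C2-C5 drops to a single bond, C3-C2 rises to a double bond, C9-S8 rises to a double bond, and N1-C9 goes from triple to double. The one change is the group on C3. In the 2-pyridyl member it is a pyridine ring, bonded through the ring carbon next to the ring nitrogen; in the cyclopentyl member it is a saturated ring of five carbons. Either way it sits directly on C3, an atom that loses its bond to sulfur. Products: isothiocyanates, the unit now bound through N1 to the methylene C5, the group still on C3, now an alkene carbon.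

The level and the medium stay the same throughout: B3LYP-D3(BJ)/def2-SVP, in the gas phase; the geometries come from B3LYP-D3(BJ)/def2-SVP for both kinds of energy, the harmonic frequencies from the same level; which barrier is the lower is said only for gaps over 1.0 kcal/mol; both members' barriers are counted from the reactant at its lowest located minimum; for the free energies every molecule counts as an ideal gas at 1 atm and 298.15 K.

In electronic energy the calculation gives 12.4 kcal/mol for the 2-pyridyl member and 16.3 kcal/mol for the cyclopentyl member; the 2-pyridyl member's is the lower by 3.9 kcal/mol.

In free energy, the 2-pyridyl member has a barrier of 13.4 kcal/mol and the cyclopentyl member one of 17.1 kcal/mol; between the two lies a gap of 3.7 kcal/mol, the 2-pyridyl member being the lower.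

With the change of the kind of energy the 2-pyridyl member's barrier moves by +1.0 kcal/mol and the cyclopentyl member's by +0.8 kcal/mol; the gap between the two, counted as the cyclopentyl member's barrier less the 2-pyridyl member's, changes from +3.9 kcal/mol to +3.7 kcal/mol, by 0.2 kcal/mol.

With 206 pairs of 148 reactions of this class counted, the sizes of the moves have these medians: 0.6 kcal/mol for a barrier, 0.4 kcal/mol for a gap; for eight of ten gaps the move is 1.1 kcal/mol or less; of the 141 pairs whose gap is called in electronic energy, the order in free energy is the same in 125, the reverse in none and too close to call in 16; this pair is one of those counted.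

When a further pair of the class is taken up, the gap in free energy is estimated as the gap in electronic energy, plus or minus 1.1 kcal/mol in eight cases of ten; the barriers themselves move somewhat further: 0.6 kcal/mol in the median against 0.4 kcal/mol, less than twice as far; these numbers are on the change of the kind of energy alone, not on how true the harmonic treatment is.

For this pair the gap's move is 0.2 kcal/mol: within the 1.1 kcal/mol that covers eight cases of ten; and the order stands: the lower barrier is the 2-pyridyl member's in electronic energy and in free energy.

How often such an estimate holds was counted on some computed cases of the class; for further cases it may hold less often.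

Outside that comparison, on the same geometries, the more reliable ωB97M-V/def2-TZVP gives electronic barriers of 23.0 kcal/mol for the 2-pyridyl member and 24.8 kcal/mol for the cyclopentyl member.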